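What could the forecaster see, and what not? It saw the drawn structures, the list of bonds that change and the question asked; no energy, no length and no bond order was before it. The reactant is `C/[C:1](=[N:8]/[N:9]=O)[NH:7]N`. In it C1 carries a methyl group, a double bond to N8 and a single bond to N7, which bears a hydrogen and a terminal amino group. N8 is joined to N9, the nitrogen of the nitroso group. The products are `C[C:1]#[N:8]` and `N[NH:7][N:9]=O`. To get from one side to the other, C1-N7 breaks, N8-N9 breaks and N7-N9 forms. The reacting atoms C1, N8, N9 and N7 make a ring of four atoms at the transition state.

From this the forecaster reasoned toward a barrier. It thought that the lone pair on N7 could attack N9 directly, and that the nitroso oxygen should make N9 open to such an attack. The forecaster argued that a new bond made from lone-pair electrons would escape the orbital mismatch of a true cycle of four electrons. The forecaster judged that the terminal amino group would help N7 in its attack. Against this, it reasoned that two bonds break while one forms, and that the small ring should cost energy. On the look of the transition state, the forecaster assumed a strong pull toward the products, but it thought that considerable bond breaking would be needed before the nitrile could pay back. The forecaster concluded that the saddle point should lie midway, with both C1-N7 and N7-N9 expected to be stretched beyond normal bonds.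

What has to be known before anything else? Whether the stationary point is a saddle point at all, and what moves in it. The optimised structure has a single imaginary frequency of 497i cm-1. Which bond carries that motion? In the mode, C1-N7 makes up 85% of the stretching of the three forming and breaking bonds in the imaginary mode, while N7-N9 makes up 4% of the stretching of the three forming and breaking bonds in the imaginary mode.

Next the geometry, bond by bond. How long is the breaking bond to N7 at the start? The path begins with C1-N7 at 1.35 Å at the reactant end of the path. At the saddle point the same bond appears as C1-N7 at 1.80 Å at the transition state. On that distance, the forecast of 1.95 Å for C1-N7 came out 0.15 Å too long, which counts as a hit. And the new bond across the ring? The calculation finds N7-N9 at 1.81 Å, and the path closes with N7-N9 at 1.33 Å at the product end of the path. The blind forecast of 1.85 Å for N7-N9 at the transition state came out 0.04 Å too long, which counts as a hit. The third bond of the ring stands as N8-N9 at 1.37 Å at the reactant end of the path and as N8-N9 at 2.19 Å at the transition state.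

Lengths alone do not say how far each bond has changed; for that a measure must be fixed, and here the charges are IAO charges and the bond orders are of Wiberg's kind, in the IAO basis, at B3LYP-D3(BJ)/def2-SVP. By this measure, N7-N9 has covered 47% of the way to its product bond order at the transition state. For the two breaking bonds, C1-N7 has covered 62% of the way to its product bond order, and N8-N9 has covered 77% of the way to its product bond order. The bond that is drawn triple in the nitrile shows a bond order of 2.34 for C1-N8. Over the ring, on average the three forming and breaking bonds stand at 62% of their change in bond order. As to where on the path this saddle point lies, the blind forecast that the transition state would be central does not hold: the transition state is late.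

How high is the climb, and counted from where? A convention is needed: energies are given in electronic energy at ωB97M-V/def2-TZVP//B3LYP-D3(BJ)/def2-SVP in the gas phase, unless something else is named, and a barrier is counted from the minimum at the reactant end of the path. What lies between the two ends? The computed path has a reaction energy of 0.2 kcal/mol in electronic energy between the minima at the two ends of the path at ωB97M-V/def2-TZVP//B3LYP-D3(BJ)/def2-SVP in the gas phase. At this level and between these minima, the reaction is less favourable than the forecaster expected when it assumed a strong pull toward the products. Does the height depend on the functional? One answer is a 54.6 kcal/mol barrier in electronic energy above the minimum at the reactant end of the path at B3LYP-D3(BJ)/def2-SVP in the gas phase. Another is a 61.0 kcal/mol barrier in electronic energy above the minimum at the reactant end of the path at M06-2X/def2-TZVP//B3LYP-D3(BJ)/def2-SVP in the gas phase. The reference value is a 59.2 kcal/mol barrier in electronic energy above the minimum at the reactant end of the path at ωB97M-V/def2-TZVP//B3LYP-D3(BJ)/def2-SVP in the gas phase. Set against this number, the blind forecast of 34.0 kcal/mol for the barrier in electronic energy above the minimum at the reactant end of the path at ωB97M-V/def2-TZVP//B3LYP-D3(BJ)/def2-SVP in the gas phase came out 25.2 kcal/mol too low.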